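`Br[C:3]#[N+:2][O-:1].C[Si](C)(C)/[CH:6]=[CH:8]/C`

Bromine sits on C3 in the first molecule of `Br[C:3]#[N+:2][O-:1].C[Si](C)(C)/[CH:6]=[CH:8]/C>>C[Si](C)(C)[C@@H:6]1[C:3](Br)=[N:2][O:1][C@H:8]1C`. C3 is joined by a triple bond to N2, and N2 carries O1; the drawing puts a formal positive charge on N2 and a formal negative charge on O1. The other molecule is an alkene with a double bond between C6 and C8. A trimethylsilyl group sits on C6 and a methyl group sits on C8, and each of these two carbons also bears one hydrogen.

The step drawn here, read from left to right, is a 1,3-dipolar cycloaddition of a nitrile oxide to an alkene.

On the right of the arrow the two molecules have become one, and every atom of both is still there. The product is a ring of five atoms. Read round the ring, the atoms run C3, N2, O1, C8, C6, and back to C3. Two bonds form, C3-C6 and O1-C8. The labels pair the atoms: C3, the carbon with bromine, meets C6, the carbon with the trimethylsilyl group; O1 meets C8, the carbon with the methyl group. C6-C8 drops to a single bond. C3-N2, a triple bond on the left, is drawn as a double bond on the right. Bromine stays on C3, and N2 and O1 are drawn with no formal charges.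

For the path itself the drawing gives way to the calculation. Unless something else is named, barriers are counted from the complex of the two partners and given in electronic energy, in the gas phase, at B3LYP-D3(BJ)/def2-SVP. Charges are IAO charges and bond orders are Wiberg bond orders in the IAO basis. The atoms to look at are C3 and C6 on one side, O1 and C8 on the other. 1% into the stretch of the path in which the bonds change, the electronic energy at B3LYP-D3(BJ)/def2-SVP in the gas phase stands at 7.0 kcal/mol above the complex of the two partners; C3-C6 is 2.63 Å long (bond order 0.05), O1-C8 is 2.67 Å long (0.05).

Where does the transition state lie? The transition state is reached at 27% of the stretch of the path in which the bonds change.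

How high does the energy stand at that point? The calculation gives a barrier of 10.5 kcal/mol at B3LYP-D3(BJ)/def2-SVP in the gas phase, in electronic energy, above the complex of the two partners. Beside it stands a second computed value, a barrier of 13.8 kcal/mol at ωB97M-V/def2-TZVP//B3LYP-D3(BJ)/def2-SVP in the gas phase, in electronic energy, above the complex of the two partners.

How much of the change in bond order has been made at the transition state? At the transition state the two forming bonds stand, on average, at 21% of their change in bond order; under 40% counts as early and over 60% as late, so it is early; the per cent of the stretch measures something else, the place on the way. Along the path the bonds change in one stage.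

What do C3-C6 and O1-C8 show further along the path? 75% into the stretch of the path in which the bonds change, the electronic energy at B3LYP-D3(BJ)/def2-SVP in the gas phase stands at 16.0 kcal/mol below the complex of the two partners; C3-C6 is 1.70 Å long (bond order 0.87), O1-C8 is 1.93 Å long (0.65). At 75% of that stretch the path is not yet at its end: the energy there lies 30.9 kcal/mol above the minimum at the product end of the path. The calculation finds a reaction energy of -46.9 kcal/mol at B3LYP-D3(BJ)/def2-SVP in the gas phase, in electronic energy, between the minima at the two ends of the path. For steps of this kind the more reliable ωB97M-V/def2-TZVP puts the reaction energy about 10 kcal/mol lower than B3LYP-D3(BJ)/def2-SVP does, which would make it about -57 kcal/mol for this step.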